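How high is the barrier for this ring closure, and how far does that number differ from one setting to the next?

Let us start from the drawing, `CC(=O)[N-:3][N+:1](C)=[CH2:4].C[CH:7]=[CH2:2]>>CC(=O)[N:3]1[N:1](C)[CH2:4][CH2:2][C@H:7]1C`. The acetyl group sits on N3, which carries the formal minus charge. Next to it stands N1, with a methyl group and the formal plus charge, and N1 is doubly bonded to C4, a methylene end. So the acetyl-bearing molecule offers a chain of three atoms, N3, N1 and C4, with N3 and C4 at its two ends. In propene the double bond joins C2, a methylene end with no substituent, to C7, which holds the methyl group and one hydrogen.

Now read the product. There C4 is joined to C2 and N3 is joined to C7, so each end of the chain has taken one carbon of the double bond. The two methylene carbons therefore become ring neighbours, and the carbon with the methyl group is bonded to the nitrogen with the acetyl group. Two bonds form in this step, C4-C2 and N3-C7, and both drawn double bonds, C4-N1 and C2-C7, drop to single bonds. The nitrogen-nitrogen bond stays, and so do the acetyl group on N3 and the methyl group on N1. The product ring has five atoms, N3, N1, C4, C2 and C7, and both nitrogens are neutral as drawn. C7 is now a stereocentre.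

Between these two ends of the path lies one transition state, and it has the exo shape. How high does it stand?

Energies are electronic, at B3LYP-D3(BJ)/def2-SVP; the barrier is counted from the complex of the two partners; each number in a solvent rests on single points at the gas-phase geometries and is set against the gas phase; 0.5 kcal/mol or less counts as about the same. For this exo transition state the calculation finds a barrier of 7.6 kcal/mol in the gas phase. With the conductor-like model, acetonitrile raises the barrier by 0.6 kcal/mol; toluene raises it by 0.3 kcal/mol: the second counts as about the same as in the gas phase. With SMD, acetonitrile raises the barrier by 0.5 kcal/mol; toluene raises it by 0.2 kcal/mol: both count as about the same as in the gas phase. Which of the two continuum models is used, the conductor-like one or SMD, moves the barrier by no more than 0.5 kcal/mol for either solvent.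

Charges are IAO charges. The labelled atoms are the five named above, N3, N1 and C4 of the chain and C2 and C7 of propene; at them C4-C2 and N3-C7 form, and C4-N1 and C2-C7 drop to single bonds. The labelled atoms bear 0.22 e less charge, whatever its sign, at the transition state than at the reactant end of the path. Take 100 steps computed alike whose labelled atoms bear over 0.10 e less charge, signs aside, at the transition state: acetonitrile in the conductor-like model lowers the barrier in 31 of them, leaves it about the same in 36 and raises it in 33; this step is among the 33 with the higher barrier; in SMD acetonitrile leaves this step's barrier about the same.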